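`[CH:9]#[CH:3].CC[S:6][OH:1]`

Two bonds have to form, C9-H1 and C3-S6, and one has to break, O1-H1, in the reaction `[CH:9]#[CH:3].CC[S:6][OH:1]>>CC[S@:6]([CH:3]=[CH2:9])=[O:1]`. The step drawn here, read from left to right, is a syn addition of a sulfenic acid to an alkyne over five centres, giving the vinyl sulfoxide.

Read the partners one at a time. In `[CH:9]#[CH:3]` the carbons C9 and C3 share a triple bond, and each carries one hydrogen. In `CC[S:6][OH:1]` an ethyl group sits on S6, S6 is joined to O1, and O1 carries H1. The drawn product `CC[S@:6]([CH:3]=[CH2:9])=[O:1]` has the ethyl group, O1 and C3 all on S6, and the former H1 on C9. Each carbon of the triple bond takes on one new partner: C9 takes H1, and C3 takes S6. C9 then carries two hydrogens and C3 carries one, and the two carbons are joined by a double bond in that drawing. O1 stays on S6, drawn there with a double bond. No bond of the ethyl group stands among those that form or break. Five atoms are the ones to follow: H1, O1, S6, C3 and C9.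

Two conventions hold below. Energies are given in electronic energy at B3LYP-D3(BJ)/def2-SVP in the gas phase and a barrier is counted from the complex of the two partners, unless something else is named. Here, by bond order is meant the Wiberg bond order in the IAO basis. Follow C9-H1, C3-S6 and O1-H1 along the path: once 3% of the stretch of the path in which the bonds change lies behind, the electronic energy at B3LYP-D3(BJ)/def2-SVP in the gas phase has come to 5.2 kcal/mol above the complex of the two partners; C9-H1 measures 1.93 Å (bond order 0.06), C3-S6 measures 2.79 Å (0.08), O1-H1 measures 0.99 Å (0.80).

Where does the transition state lie? The transition state is reached at 51% of the stretch of the path in which the bonds change. The atoms to look at there are H1, C3 and S6: once 51% of the stretch of the path in which the bonds change lies behind, the electronic energy at B3LYP-D3(BJ)/def2-SVP in the gas phase has come to 14.5 kcal/mol above the complex of the two partners; C9-H1 measures 1.49 Å (bond order 0.33), C3-S6 measures 2.35 Å (0.41), O1-H1 measures 1.13 Å (0.55).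

How high is this saddle point? The climb comes out as a 14.5 kcal/mol barrier at B3LYP-D3(BJ)/def2-SVP in the gas phase, in electronic energy, above the complex of the two partners. Beside it stands an 18.2 kcal/mol barrier at ωB97M-V/def2-TZVP//B3LYP-D3(BJ)/def2-SVP in the gas phase, in electronic energy, above the complex of the two partners.

Is the transition state early or late, counted over C9-H1, C3-S6 and O1-H1? At the transition state the three forming and breaking bonds stand, on average, at 38% of their change in bond order; under 40% counts as early and over 60% as late, so it is early; the per cent of the stretch measures something else, the place on the way.

H1 is the one atom shared by a breaking bond and a forming bond. How do O1-H1 and C9-H1 compare at the transition state? At the transition state, O1-H1 and C9-H1 are about equally far along. The path runs in one stage.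

How much remains? The point at 51% of the stretch of the path in which the bonds change is not the path's end: its energy stands 35.6 kcal/mol above the minimum at the product end of the path. The step has a -21.1 kcal/mol reaction energy at B3LYP-D3(BJ)/def2-SVP in the gas phase, in electronic energy, between the minima at the two ends of the path.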